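At the reactant end of the path stands the anion `Clc1cccc([C:1]2([C:8](=[O:3])[N-:4][Br:5])CC2)c1`, and its connectivity is the place to begin. C1 is a member of a three-membered ring and bears, outside that ring, a chlorophenyl group and the carbonyl carbon C8. C8 is doubly bonded to O3 and singly bonded to N4. N4 carries the formal negative charge and is bonded to Br5. The step under review is `Clc1cccc([C:1]2([C:8](=[O:3])[N-:4][Br:5])CC2)c1>>Clc1cccc([C:1]2([N:4]=[C:8]=[O:3])CC2)c1.[Br-:5]`. The step drawn here, read from left to right, is a Hofmann rearrangement of an N-haloamide anion to an isocyanate and a halide ion.

Reading the two sides against each other, the drawn changes are three: C1-N4 forms, C1-C8 breaks and N4-Br5 breaks. C1 thus exchanges C8 for N4 as its neighbour, and the three-membered ring and the chlorophenyl group stand unchanged on both sides. Br5 appears on the product side as the free ion `[Br-:5]`, and the organic product is `[O:3]=[C:8]=[N:4][C:1]1(c2cccc(Cl)c2)CC1`, in which N4 is linked to C1 and doubly bonded to C8, while C8 remains doubly bonded to O3. C8-N4 rises to a double bond as drawn. The formal negative charge stands on N4 in the reactant and on Br5 in the products. The drawings leave open how high the path climbs, where its transition state lies and in what sequence the bonds change.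

For the energetics, what follows is electronic energy at B3LYP-D3(BJ)/ma-def2-SVP (with p functions on hydrogen) in a conductor-like polarizable continuum model of water, with each barrier counted from the minimum at the reactant end of the path, wherever nothing else is named; the geometries were optimised in that medium too. For the bonds, the bond orders are of Wiberg's kind, in the IAO basis. The path has a single stage.

Where on the way does the transition state lie? 35% of the stretch of the path in which the bonds change lies before the transition state. How high does the path climb to it? The calculation puts the climb at a 14.3 kcal/mol barrier in electronic energy above the minimum at the reactant end of the path at B3LYP-D3(BJ)/ma-def2-SVP (with p functions on hydrogen) in a conductor-like polarizable continuum model of water, beside an 18.4 kcal/mol barrier in electronic energy above the minimum at the reactant end of the path at ωB97M-V/def2-TZVP//B3LYP-D3(BJ)/ma-def2-SVP (with p functions on hydrogen) in a conductor-like polarizable continuum model of water. And how far has the change in these bonds come at the transition state? At the transition state the three forming and breaking bonds stand, on average, at 42% of their change in bond order; under 40% counts as early and over 60% as late, so it is central; the per cent of the stretch measures something else, the place on the way.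

Do N4-Br5 and C1-N4 change together or one after the other? Along the path C1-N4 lags behind N4-Br5. At what place in the stretch does each of the three drawn bonds reach the midpoint of its change? N4-Br5 reaches half of its change at 29% of the stretch of the path in which the bonds change, C1-C8 reaches half of its change at 43% of that stretch, and C1-N4 reaches half of its change at 50% of that stretch.

N4 carries two of the drawn changes, C1-N4 and N4-Br5, and these are the bonds to read at the next point. In the calculation, once 49% of the stretch of the path in which the bonds change lies behind, the electronic energy at B3LYP-D3(BJ)/ma-def2-SVP (with p functions on hydrogen) in a conductor-like polarizable continuum model of water has come to 8.9 kcal/mol above the minimum at the reactant end of the path; C1-N4 measures 1.87 Å (bond order 0.49), C1-C8 measures 1.81 Å (0.36), N4-Br5 measures 2.74 Å (0.09). C1-N4 and C1-C8, the two bonds at C1, are the ones to read further on. On the computed path, once 97% of that stretch lies behind, the energy has come to -26.4 kcal/mol; C1-N4 measures 1.49 Å (bond order 0.88), C1-C8 measures 2.16 Å (0.05), N4-Br5 measures 3.17 Å (0.01).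

The path goes on beyond the point at 97% of that stretch: the energy there is still 15.6 kcal/mol above the minimum at the product end of the path. The step carries a reaction energy of -42.0 kcal/mol in electronic energy between the minima at the two ends of the path at B3LYP-D3(BJ)/ma-def2-SVP (with p functions on hydrogen) in a conductor-like polarizable continuum model of water.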